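Start with what the drawing shows. In `CCC(=O)/[CH:6]=[CH:7]/[CH2:2][O:3][C:9](OC)=[CH2:1]` the terminal methylene C1 is double-bonded to C9, and C9 carries a methoxy group and the oxygen O3. O3 is tied to the methylene C2, which sits next to the alkene C7 and C6, and C6 bears the ethyl ketone. In `CCC(=O)[C@H:6]([CH2:1][C:9](OC)=[O:3])[CH:7]=[CH2:2]` C6 has become a stereocentre that holds the ketone, a vinyl group and the chain leading to a methyl ester.

To get from one to the other, C1-C6 forms and O3-C2 breaks. C9-O3 rises to a double bond, which gives the ester carbonyl, and C2-C7 rises to a double bond, which gives the vinyl group. C1-C9 drops to a single bond, and C7-C6 drops to a single bond. The reacting atoms form a ring of six atoms at the transition state, and its shape in the calculation is a boat.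

How high is the climb to that saddle point, and how much does the answer depend on what is being counted? A convention comes before any value: what follows is electronic energy at ωB97M-V/def2-TZVP on geometries from B3LYP-D3(BJ)/def2-SVP in the gas phase wherever nothing else is named, with each barrier counted from the reactant at its lowest located minimum. On those terms the rearrangement has a barrier of 27.0 kcal/mol in electronic energy above the reactant at its lowest located minimum at ωB97M-V/def2-TZVP//B3LYP-D3(BJ)/def2-SVP in the gas phase.

Now the kind of energy, one step at a time. With vibrations at their ground level counted in, the same saddle point shows a barrier of 25.9 kcal/mol in electronic energy with zero-point energy above the reactant at its lowest located minimum at ωB97M-V/def2-TZVP//B3LYP-D3(BJ)/def2-SVP in the gas phase. Next comes a barrier of 25.5 kcal/mol in enthalpy above the reactant at its lowest located minimum at ωB97M-V/def2-TZVP//B3LYP-D3(BJ)/def2-SVP in the gas phase. The plain harmonic treatment leads to a barrier of 27.8 kcal/mol in free energy (harmonic, 1 atm) above the reactant at its lowest located minimum at ωB97M-V/def2-TZVP//B3LYP-D3(BJ)/def2-SVP in the gas phase. What does the standard state do to a step with one molecule on each side? The computed value is a barrier of 27.8 kcal/mol in free energy (harmonic, 1 M) above the reactant at its lowest located minimum at ωB97M-V/def2-TZVP//B3LYP-D3(BJ)/def2-SVP in the gas phase.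

Soft vibrations can be handled another way. In the treatment after Grimme the entropy of each vibration is placed between that of a harmonic oscillator and that of a free rotor, closer to the rotor the softer the vibration is, while zero-point energy and enthalpy stay harmonic. Handled like this, the rearrangement has a barrier of 26.9 kcal/mol in free energy (low modes after Grimme, 1 atm) above the reactant at its lowest located minimum at ωB97M-V/def2-TZVP//B3LYP-D3(BJ)/def2-SVP in the gas phase.

What do other levels make of the same geometries? Side by side, on the geometries optimised at B3LYP-D3(BJ)/def2-SVP, the saddle point's and those of the minima on both sides, the barrier in electronic energy above the reactant at its lowest located minimum in the gas phase comes to 21.2 kcal/mol at B3LYP-D3(BJ)/def2-SVP, 19.2 kcal/mol at B3LYP-D3(BJ)/6-31G(d), 20.1 kcal/mol at B3LYP-D3(BJ)/def2-TZVP, 27.7 kcal/mol at M06-2X/6-31G(d) and 27.0 kcal/mol at ωB97M-V/def2-TZVP. As a shift, set against B3LYP-D3(BJ)/def2-SVP, M06-2X/6-31G(d)//B3LYP-D3(BJ)/def2-SVP raises the barrier, counted from the reactant at its lowest located minimum, by 6.5 kcal/mol, both in electronic energy in the gas phase. For the other two, set against B3LYP-D3(BJ)/def2-SVP, B3LYP-D3(BJ)/6-31G(d)//B3LYP-D3(BJ)/def2-SVP lowers the barrier, counted from the reactant at its lowest located minimum, by 2.0 kcal/mol, both in electronic energy in the gas phase, and set against B3LYP-D3(BJ)/def2-SVP, B3LYP-D3(BJ)/def2-TZVP//B3LYP-D3(BJ)/def2-SVP lowers the barrier, counted from the reactant at its lowest located minimum, by 1.1 kcal/mol, both in electronic energy in the gas phase.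

Then the surroundings. For the aromatic solvent, going from the gas phase to the SMD (solvation model based on density) continuum model of toluene at B3LYP-D3(BJ)/def2-SVP, in electronic energy, moves the barrier, counted from the reactant at its lowest located minimum, by 0.2 kcal/mol, which counts as about the same. For the nitrile solvent, going from the gas phase to the SMD (solvation model based on density) continuum model of acetonitrile at B3LYP-D3(BJ)/def2-SVP, in electronic energy, moves the barrier, counted from the reactant at its lowest located minimum, by 0.0 kcal/mol, which counts as about the same.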